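Which bonds have to be made and broken in `CC(C)(C)[N+:7]([B-:5](Cl)(Cl)[CH2:8][CH:4]=[CH2:3])=[CH2:2]>>CC(C)(C)[N:7]([B:5](Cl)Cl)[CH2:2][CH2:3][CH:4]=[CH2:8]`, and what can be said about its barrier?

C3-C2 has to form and C8-B5 has to break. The step drawn here, read from left to right, is a transfer of the allyl group from boron to the imine carbon within the adduct of an allylborane with an imine, over a ring of six, giving an aminoborane. In the reactant, N7 carries a formal positive charge and has three partners: the tert-butyl group, B5, and C2, a methylene carbon joined to it by a double bond. B5 carries a formal negative charge and bears two chlorine atoms beside N7 and C8. C8 is a methylene carbon bonded to C4, which bears one hydrogen and is joined by a double bond to C3, a methylene end. In the product, C3-C4 drops to a single bond, C4-C8 rises to a double bond, and N7-C2 drops to a single bond. N7 now bears a chain of four carbons, C2, C3, C4 and C8, with C8 as its methylene end. The formal charges are gone: N7 and B5 are neutral, and B5 has three partners, N7 and the two chlorine atoms. At the saddle point, the six atoms C2, C3, C4, C8, B5 and N7 lie roughly as in the chair form of cyclohexane.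

One level serves throughout, B3LYP-D3(BJ)/def2-SVP, and the energies are electronic; each barrier stands above the reactant at its lowest located minimum; the structures are the gas-phase ones throughout, and a solvent model is laid on them in single-point calculations. For this step the calculation gives a barrier of 7.9 kcal/mol in the gas phase and of 9.0 kcal/mol in a conductor-like polarizable continuum model of acetonitrile, a shift of +1.1 kcal/mol with the change of medium. With 81 steps of this class counted, a median shift of +2.1 kcal/mol is found, and a span of +0.9 kcal/mol to +3.2 kcal/mol for eight of ten; this step, itself counted, lies within that span. As for a further step of this class, add 2.1 kcal/mol to the value in the gas phase, and the result estimates that step's barrier in the conductor-like model of acetonitrile; that estimate has a margin of 1.2 kcal/mol, the farthest that the span runs from its median; the margin is on the shift alone, not on how true the continuum model is; more than half of the median shift is margin here (1.2 kcal/mol of 2.1 kcal/mol): the direction carries to a further step, the size much less so. Taking this step as the case, 7.9 kcal/mol plus 2.1 kcal/mol is 10.0 kcal/mol; the calculation in the conductor-like model of acetonitrile gives 9.0 kcal/mol; the two lie 1.0 kcal/mol apart, inside the margin; had nothing been added, 1.1 kcal/mol would lie between the two.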